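`N=[C:7]=[O:1].O=[CH:5][NH2:6]`

The bonds to be made are C7-N6 and C5-O1, the bond to be broken is N6-C5, and the step that holds them is `N=[C:7]=[O:1].O=[CH:5][NH2:6]>>[H]/N=[C:7](/[O:1][CH:5]=O)[NH2:6]`. By its class are meant the steps of two public data sets, computed anew, that share its pattern of bonds formed, broken and changed in order between the same elements.

Which two molecules meet? One is isocyanic acid, `N=[C:7]=[O:1]`. C7 is its middle carbon, with a double bond to O1 and a double bond to a nitrogen that bears one hydrogen. The other is formamide, `O=[CH:5][NH2:6]`. C5 bears one hydrogen, a doubly bonded oxygen and the nitrogen N6, and N6 bears two hydrogens.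

What happens to N6? It changes its carbon partner: N6-C5 breaks and C7-N6 forms, and the nitrogen arrives at C7 with both of its hydrogens.

What happens to O1? It stays on C7 and gains C5 as a second neighbour. C5-O1 forms, and C7-O1 drops to a single bond.

How do the reacting atoms stand to one another in the step? At the saddle point C7, N6, C5 and O1 form a ring of four atoms. Two of its edges are the new bonds C7-N6 and C5-O1. The other two are N6-C5 and C7-O1, the bonds that the reactants bring with them.

What is new in the product, `[H]/N=[C:7](\[NH2:6])[O:1][CH:5]=O`? C7 now bears three heteroatoms: the nitrogen with its hydrogen, doubly bonded as in the reactant, then N6 and O1, each by a single bond. The formyl group, C5 with its hydrogen and its doubly bonded oxygen, is now bound to O1. No hydrogen has changed its atom.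

The geometries come from B3LYP-D3(BJ)/def2-SVP; the barriers, electronic energies in the gas phase, count from the separated molecules. 47.2 kcal/mol at B3LYP/def2-SVP, 43.7 kcal/mol at B3LYP-D3(BJ)/def2-SVP: this step's barrier moves by -3.5 kcal/mol between the two. That move has a median of -5.4 kcal/mol in its class (121 steps computed alike) and runs from -7.3 kcal/mol to -4.1 kcal/mol in eight of ten: this step lies over the upper end of that span. A next step of this class computed alike: its barrier at B3LYP/def2-SVP plus the class's median, give or take 1.9 kcal/mol, is what to expect at B3LYP-D3(BJ)/def2-SVP: it held in eight of ten or more of these steps. For this step too the sum came within the allowance: 41.8 kcal/mol, 1.9 kcal/mol from its barrier at B3LYP-D3(BJ)/def2-SVP; that allowance is the span's longer side: a step can lie beyond the nearer end of the span and within the allowance; with nothing added the two barriers lie 3.5 kcal/mol apart; this step is one of the 121 steps counted.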